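Notes to self, starting from the groups at the reacting atoms, as drawn in `[F:1][C:4][F:3].CC(C)(c1ccc(Br)cc1)[C:8]#[CH:6]>>CC(C)(c1ccc(Br)cc1)[C:8]1=[CH:6][C@:4]1([F:1])[F:3]`. C4 carries two fluorines, F1 and F3, and nothing else: that is the whole of the one molecule, difluorocarbene, with two bonds at its carbon and no hydrogen. The other molecule is a terminal alkyne. Its end carbon, C6, bears one hydrogen. Its inner carbon, C8, bears a quaternary carbon, and that carbon holds two methyl groups and a para-bromophenyl ring. No heteroatom stands directly on C6 or C8. The one bromine sits on the benzene ring, para to the quaternary carbon. Neither molecule has a formal charge as drawn.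

The step drawn here, read from left to right, is an addition of a singlet carbene to an alkyne (a cyclopropene forms).

Two bonds form, C4-C6 and C4-C8, and both of them end on the carbene carbon. C6-C8 is a triple bond in the alkyne and a double bond in the product. F1-C4 and C4-F3 are drawn as single bonds on both sides of the arrow. The drawing touches nothing on the methyl groups or the bromophenyl ring, and the quaternary carbon has the same four neighbours on both sides. What is new in the product is a three-membered ring of C4, C6 and C8 with the double bond inside it. C4 is now a ring carbon with four single bonds, two of them to fluorine, C6 still has its hydrogen, and C8 still has its quaternary substituent.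

Geometries from B3LYP-D3(BJ)/def2-SVP; on them electronic energies in the gas phase, barriers from the separated molecules. -4.8 kcal/mol: by so much this step's barrier moves from B3LYP/def2-SVP, 9.0 kcal/mol, to B3LYP-D3(BJ)/def2-SVP, 4.2 kcal/mol. Among the 30 steps of its class computed alike the median move is -4.9 kcal/mol; between -5.3 kcal/mol and -4.3 kcal/mol lie eight of ten: this step lies inside that span. In eight of ten or more of these steps the class's median, added to the barrier at B3LYP/def2-SVP, gave the barrier at B3LYP-D3(BJ)/def2-SVP to within 0.6 kcal/mol: on a next step of the class computed alike allow for that much. For this step the sum is 4.1 kcal/mol and the barrier at B3LYP-D3(BJ)/def2-SVP 4.2 kcal/mol: 0.1 kcal/mol apart, within the allowance; with nothing added the two barriers lie 4.8 kcal/mol apart; this step is itself among the 30 steps counted.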